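In the reaction as drawn, `COC(=O)[C:4]1=[C:6](C)[N:8](C)[C:1](=[O:2])[C:10]1=[O:3]>>COC(=O)[C:4](/[C:6](C)=[N:8]/C)=[C:10]=[O:3].[C-:1]#[O+:2]`, N8 and C6 each carry a methyl group and C4 carries a methyl ester group. The step drawn here, read from left to right, is a loss of carbon monoxide from a pyrrole-2,3-dione to an imidoylketene. The reactant is a five-membered ring of C4, C6, N8, C1 and C10, with a carbon-carbon double bond between C4 and C6 and with the carbonyl carbons C1 and C10 bonded to each other. C1 bears O2 and is joined to the ring nitrogen N8; C10 bears O3 and is joined to C4. N8-C1 breaks and C1-C10 breaks, and C1 leaves with O2 as carbon monoxide, drawn with a formal negative charge on C1 and a formal positive charge on O2. C1-O2 is a double bond in the reactant and a triple bond in that product. The other product is open-chain, with C6 linking C4 to N8. N8-C6 rises to a double bond. C4-C6 drops to a single bond. C10-C4 rises to a double bond, and C10 is then the ketene carbon, with two double bonds, to C4 and to O3. The structures are the gas-phase ones throughout, and a solvent model is laid on them in single-point calculations; the level is B3LYP-D3(BJ)/def2-SVP throughout, and the kind of energy is electronic; the zero of every barrier is the reactant at its lowest located minimum. From the gas phase to a conductor-like polarizable continuum model of toluene this step's barrier goes from 48.2 kcal/mol to 52.0 kcal/mol, a shift of +3.8 kcal/mol with the change of medium. Among the steps counted for the class, 245 in all, the same change of medium shifts the barrier by +2.8 kcal/mol in the median, and by +2.1 kcal/mol to +3.2 kcal/mol in eight of ten; this step, itself counted, lies above that span. With a further step of the class in view, the estimate of the barrier in the conductor-like model of toluene is the value in the gas phase plus 2.8 kcal/mol, the margin being 0.7 kcal/mol (so far does the span reach from its median); what the margin covers is the shift's spread among the counted steps, not a model's error. On the present step 48.2 kcal/mol plus 2.8 kcal/mol comes out at 51.0 kcal/mol, and the calculation in the conductor-like model of toluene has 52.0 kcal/mol; the gap, 1.0 kcal/mol, lies outside the margin; had nothing been added, 3.8 kcal/mol would lie between the two.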